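How close do the two reacting carbons stand at the transition state of this step? The step as drawn reads `c1c(OC)ccc(c1)COc1ccc([C@@H](C=C(C)C)[CH2:6])cc1.C([CH:7]=[CH2:2])(OC)=O>>c1c(OCc2ccc(cc2)OC)ccc(c1)[C@H]([CH2:6][CH2:2][CH:7]C(OC)=O)C=C(C)C`. The change drawn is an attack of a carbon radical on an alkene bearing an acceptor group. The substrate carries its unpaired electron on C6, a methylene carbon bonded to a stereogenic methine carbon. That methine carbon also bears an alkenyl group ending in two methyl groups and a benzene ring, whose para oxygen is joined through a methylene group to a methoxyphenyl ring. In the methyl acrylate, C2 is the methylene end of the alkene and C7 is the alkene carbon bearing the ester group. One bond forms, C6-C2, and the C2-C7 double bond turns into a single bond; in the product the unpaired electron stands on C7, beside the ester group. What separates C6 from C2 at the saddle? The computed structure has C6-C2 at 2.36 Å at the saddle point. How far has the alkene bond stretched by comparison? For C2-C7 the computation yields C2-C7 measuring 1.32 Å at the path's start, a C2-C7 distance of 1.35 Å in the transition state and a C2-C7 distance of 1.48 Å at the path's product end. The joined carbons show C6-C2 at 1.54 Å at the path's product end. How high is the barrier to this geometry, and where does the step finish? As for energies, barriers count from the complex of both partners, as gas-phase free energy (Grimme's treatment of low modes, 298 K, 1 atm). Behind the coordinates and energies stands the neural network potential OrbMol v2. The addition comes with a 7.6 kcal/mol barrier. The calculation closes the step with a reaction energy that comes to -23.9 kcal/mol from start to end of the path. The barrier is counted from a single arrangement and conformer of the partners, and a lower one may exist. The potential imitates ωB97M-V/def2-TZVPD.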